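Start from what the drawing shows and trust nothing else: `C[C:5](=[O:7])[CH2:6][B:1](Cl)Cl>>C[C:5]([O:7][B:1](Cl)Cl)=[CH2:6]`. On the left, B1 carries two chlorine atoms and stands on the methylene carbon C6. C6 is joined to the carbonyl carbon C5, which bears a methyl group and the oxygen O7. On the right, the two chlorine atoms stay on B1, B1 stands on O7, and C5 keeps its methyl group. The step drawn here, read from left to right, is a 1,3-shift of boron from carbon to oxygen in an alpha-boryl ketone. What must change can be read off the two sides: B1-O7 forms and B1-C6 breaks, while C6-C5 rises to a double bond and C5-O7 drops to a single bond.

What would one expect from these structures alone? The forecaster reasoned that the two chlorine atoms left B1 with an empty valence orbital close to the lone pairs of O7. It concluded that O7 would bond to B1 first, and that C6 would let go of B1 only once that contact stood. The forecaster expected B1-O7 to change before B1-C6, on a path that would run in two stages. The forecaster argued that the new bond to oxygen would make the step strongly favourable, so the transition state should be early. The forecaster assumed that O7 and B1 would start out held close together, and it judged the barrier from that.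

Now for the calculation: unless something else is named, an energy here is an electronic energy at B3LYP-D3(BJ)/def2-SVP in the gas phase, and a barrier is counted from the minimum at the reactant end of the path. Bond orders are Wiberg bond orders in the IAO basis and charges are IAO charges.

Where on the way does the saddle point lie? The transition state comes at 60% of the stretch of the path in which the bonds change. And what do B1-O7 and B1-C6 look like at that spot? At 60% of the stretch of the path in which the bonds change the electronic energy at B3LYP-D3(BJ)/def2-SVP in the gas phase is 12.7 kcal/mol above the minimum at the reactant end of the path, with B1-O7 at 1.49 Å (bond order 0.78), B1-C6 at 1.90 Å (0.51). How far along is that by the bond orders? The blind forecast that the transition state would be early does not hold: the two forming and breaking bonds have made 56% of their change in bond order at the transition state, on average: by that measure (under 40% early, over 60% late) it is central; where it lies on the way, in per cent of the stretch, is another measure.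

How high is the climb to it? The calculation gives a 10.7 kcal/mol barrier in electronic energy above the minimum at the reactant end of the path at ωB97M-V/def2-TZVP//B3LYP-D3(BJ)/def2-SVP in the gas phase. Beside that figure stands a 12.7 kcal/mol barrier in electronic energy above the minimum at the reactant end of the path at B3LYP-D3(BJ)/def2-SVP in the gas phase. The blind forecast of 12.0 kcal/mol for the barrier in electronic energy above the minimum at the reactant end of the path at B3LYP-D3(BJ)/def2-SVP in the gas phase lies 0.7 kcal/mol under the calculated value and counts as a hit.

Which of the two bonds at B1 moves first, then? B1-O7 is half changed at 50% of the stretch of the path in which the bonds change, and B1-C6 is half changed at 60% of that stretch. At the saddle point itself, B1-O7 is further along than B1-C6 at the transition state. As to the sequence, the blind forecast that B1-O7 would change before B1-C6 along the path has the numbers leaning in its favour: they put B1-O7 ahead, though not by enough on every measure for a firm call.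

How many stages does the path have? The forecast that the path would run in two stages does not hold: the path has a single stage.

What remains of B1-C6 on the far side of the saddle point? At 98% of the stretch of the path in which the bonds change the electronic energy at B3LYP-D3(BJ)/def2-SVP in the gas phase is 8.1 kcal/mol below the minimum at the reactant end of the path, with B1-O7 at 1.36 Å (bond order 1.09), B1-C6 at 2.80 Å (0.02). At 98% of that stretch the path is not yet at its end: the energy there lies 7.2 kcal/mol above the minimum at the product end of the path. The step comes out with a -15.3 kcal/mol reaction energy in electronic energy between the minima at the two ends of the path at B3LYP-D3(BJ)/def2-SVP in the gas phase.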